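The bonds you have to make in `C1CC1[N+:1](=[CH2:6])[O-:5].c1cc(C[C:3]#[CH:8])co1>>c1cc(C[C:3]2=[CH:8][O:5][N:1](C3CC3)[CH2:6]2)co1` are C6-C3 and O5-C8. Who joins whom? C6-C3 forms between the carbon on N1 and the alkyne carbon that carries the furan-bearing methylene, and O5-C8 forms between the oxygen on N1 and the terminal alkyne carbon. No bond breaks outright as drawn. C6-N1 drops to a single bond, and C3-C8 goes from triple to double. Walk around the product and you pass C3, C8, O5, N1 and C6, so a ring of five atoms closes, with the cyclopropyl group staying on N1.

As drawn, from left to right, this step is a 1,3-dipolar cycloaddition of a nitrone to an alkyne.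

What do you want to know next? How high is the barrier of this step? From which starting point is it counted? And does the figure stay put when the level of theory changes?

Fix the convention before any number: unless something else is named, an energy here is an electronic energy at ωB97M-V/def2-TZVP on geometries from B3LYP-D3(BJ)/def2-SVP in the gas phase and a barrier is counted from the separated molecules. The saddle point of this step carries a barrier that comes to 14.0 kcal/mol in electronic energy above the separated molecules at ωB97M-V/def2-TZVP//B3LYP-D3(BJ)/def2-SVP in the gas phase. Your two partners also meet in a complex on the way in, and that minimum offers a second zero. Count from there, and the same saddle point carries a barrier that comes to 19.6 kcal/mol in electronic energy above the complex of the two partners at ωB97M-V/def2-TZVP//B3LYP-D3(BJ)/def2-SVP in the gas phase. How far apart do the two zeros lie? Counted from the complex of the two partners the barrier in electronic energy at B3LYP-D3(BJ)/def2-SVP in the gas phase is 7.3 kcal/mol higher than counted from the separated molecules. Keep basis-set superposition in mind: with a double-zeta basis, partners that sit close use each other's basis functions, so the complex and the saddle point both come out a few kcal/mol too low relative to the separated molecules.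

Now hold the structures still and change the method. What does each one give? With the saddle point and the minima on both sides kept as optimised at B3LYP-D3(BJ)/def2-SVP, the barrier in electronic energy above the separated molecules in the gas phase comes to 9.0 kcal/mol at B3LYP-D3(BJ)/def2-SVP, 13.6 kcal/mol at B3LYP-D3(BJ)/def2-TZVP, 13.9 kcal/mol at ωB97X-D/6-311+G(d,p), 15.5 kcal/mol at ωB97X-D/def2-TZVP and 14.0 kcal/mol at ωB97M-V/def2-TZVP. And how far does each stand from the level of the geometries? Take them one at a time. To begin with, in electronic energy in the gas phase, the change from B3LYP-D3(BJ)/def2-SVP to B3LYP-D3(BJ)/def2-TZVP//B3LYP-D3(BJ)/def2-SVP raises the barrier, counted from the separated molecules, by 4.6 kcal/mol. Next, in electronic energy in the gas phase, the change from B3LYP-D3(BJ)/def2-SVP to ωB97X-D/6-311+G(d,p)//B3LYP-D3(BJ)/def2-SVP raises the barrier, counted from the separated molecules, by 4.9 kcal/mol. And for the third, in electronic energy in the gas phase, the change from B3LYP-D3(BJ)/def2-SVP to ωB97X-D/def2-TZVP//B3LYP-D3(BJ)/def2-SVP raises the barrier, counted from the separated molecules, by 6.5 kcal/mol.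

Where does the step lead? This step has a reaction energy of -41.9 kcal/mol in electronic energy between the minima at the two ends of the path at ωB97M-V/def2-TZVP//B3LYP-D3(BJ)/def2-SVP in the gas phase. It also has a reaction energy of -40.0 kcal/mol in electronic energy between the minima at the two ends of the path at B3LYP-D3(BJ)/def2-SVP in the gas phase.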